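Let us start with what is on the board: `COC(=O)[N:2]=[N+:6]=[N-:5].CC(=O)N[CH:1]=[CH2:7]>>COC(=O)[N:2]1[N:6]=[N:5][C@H:1](NC(C)=O)[CH2:7]1`. N2 carries the ester group and stands at one end of the azide, N6 is the central nitrogen, and N5 is the bare other end. C1 bears the acetamido nitrogen, and C7 is the plain methylene end of the double bond. As drawn, from left to right, this step is a 1,3-dipolar cycloaddition of an azide to an alkene. We draw two new bonds, N2-C7 and N5-C1. In the same step N2-N6 drops to a single bond and C7-C1 drops to a single bond. The product we draw holds a five-membered ring.

From these structures the forecaster reasoned that the ester group on N2 pulls electron density out of the azide. The forecaster reasoned that the acetamido nitrogen on C1 pushes density into the double bond. The forecaster expected this push-pull pairing to narrow the frontier orbital gap. It reasoned that the barrier should sit noticeably below that of a plain alkyl azide with a plain alkene. The forecaster expected a strongly negative reaction energy because two new sigma bonds should replace one carbon-carbon pi bond and the weak cumulated pi system of the azide.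

Before we write any height on the board, unless the sentence names something else, read every energy as electronic energy at ωB97M-V/def2-TZVP on geometries from B3LYP-D3(BJ)/def2-SVP in the gas phase and every barrier as measured from the separated molecules. On that reading the calculation gives a barrier of 25.2 kcal/mol in electronic energy above the separated molecules at ωB97M-V/def2-TZVP//B3LYP-D3(BJ)/def2-SVP in the gas phase. The blind forecast of 16.0 kcal/mol for the barrier in electronic energy above the separated molecules at ωB97M-V/def2-TZVP//B3LYP-D3(BJ)/def2-SVP in the gas phase lies 9.2 kcal/mol under the calculated value.

Next we ask where the count begins. With the other starting point the calculation arrives at a barrier of 29.7 kcal/mol in electronic energy above the complex of the two partners at ωB97M-V/def2-TZVP//B3LYP-D3(BJ)/def2-SVP in the gas phase. We can also look at the distance between the two zeros, and counted from the complex of the two partners the barrier in electronic energy at B3LYP-D3(BJ)/def2-SVP in the gas phase is 8.1 kcal/mol higher than counted from the separated molecules. Keep basis-set superposition in mind: with a double-zeta basis, partners that sit close use each other's basis functions, so the complex and the saddle point both come out a few kcal/mol too low relative to the separated molecules.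

Now we turn to the method. Keeping the structures of the saddle point and of the minima on both sides as B3LYP-D3(BJ)/def2-SVP gave them, the barrier in electronic energy above the separated molecules in the gas phase is 17.6 kcal/mol at B3LYP-D3(BJ)/def2-SVP, 27.6 kcal/mol at M06-2X/def2-TZVP, 18.1 kcal/mol at PBE0-D3(BJ)/def2-SVP, 21.0 kcal/mol at PBE0-D3(BJ)/def2-TZVP and 25.2 kcal/mol at ωB97M-V/def2-TZVP. Taking the first of these as our reference, in electronic energy in the gas phase, the change from B3LYP-D3(BJ)/def2-SVP to M06-2X/def2-TZVP//B3LYP-D3(BJ)/def2-SVP raises the barrier, counted from the separated molecules, by 10.0 kcal/mol. Stepping through the others, in electronic energy in the gas phase, the change from B3LYP-D3(BJ)/def2-SVP to PBE0-D3(BJ)/def2-SVP//B3LYP-D3(BJ)/def2-SVP moves the barrier, counted from the separated molecules, by 0.5 kcal/mol: the two values count as about the same. In electronic energy in the gas phase, the change from B3LYP-D3(BJ)/def2-SVP to PBE0-D3(BJ)/def2-TZVP//B3LYP-D3(BJ)/def2-SVP raises the barrier, counted from the separated molecules, by 3.4 kcal/mol.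

The last thing we vary is the surrounding medium. Going from the gas phase to a conductor-like polarizable continuum model of acetonitrile at B3LYP-D3(BJ)/def2-SVP, in electronic energy, raises the barrier, counted from the separated molecules, by 1.1 kcal/mol. The second continuum treatment of that solvent comes next, and going from the gas phase to the SMD (solvation model based on density) continuum model of acetonitrile at B3LYP-D3(BJ)/def2-SVP, in electronic energy, moves the barrier, counted from the separated molecules, by 0.4 kcal/mol: the two values count as about the same. The other solvent gets both treatments as well, and going from the gas phase to a conductor-like polarizable continuum model of toluene at B3LYP-D3(BJ)/def2-SVP, in electronic energy, moves the barrier, counted from the separated molecules, by 0.6 kcal/mol: the two values count as about the same. Its second treatment completes the set, and going from the gas phase to the SMD (solvation model based on density) continuum model of toluene at B3LYP-D3(BJ)/def2-SVP, in electronic energy, moves the barrier, counted from the separated molecules, by 0.8 kcal/mol: the two values count as about the same.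

Where does the step lead? The step has a reaction energy that comes to -21.9 kcal/mol in electronic energy between the minima at the two ends of the path at ωB97M-V/def2-TZVP//B3LYP-D3(BJ)/def2-SVP in the gas phase. The two sides have a reaction energy that comes to -28.2 kcal/mol in electronic energy between the separate, relaxed molecules of the two sides at ωB97M-V/def2-TZVP//B3LYP-D3(BJ)/def2-SVP in the gas phase. Concerning the overall energy, the blind forecast of -30.0 kcal/mol for the reaction energy in electronic energy between the separate, relaxed molecules of the two sides at ωB97M-V/def2-TZVP//B3LYP-D3(BJ)/def2-SVP in the gas phase lies 1.8 kcal/mol under the calculated value and counts as a hit.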